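`Clc1ccccc1[C:6]#[N+:9][CH-:8][C:5](C1CC1)=[O:7]`

The bond to be made is C6-O7 in `Clc1ccccc1[C:6]#[N+:9][CH-:8][C:5](C1CC1)=[O:7]>>Clc1ccccc1-[c:6]1[o:7][c:5](C2CC2)[cH:8][n:9]1`, and the drawing shows none broken. In the reactant, C6 carries the ortho-chlorophenyl ring and is triple-bonded to N9, which bears a formal positive charge. C8 bears the formal negative charge and links N9 to C5, and C5 holds the cyclopropyl group and the carbonyl oxygen O7. C6 and O7 are the two ends of one open chain, so joining them closes a ring. In the same step C5-O7 drops to a single bond, C6-N9 drops to a double bond and C8-C5 rises to a double bond. The product is a five-membered ring with no formal charges in the drawing. The step drawn here, read from left to right, is a ring closure of a C-acyl nitrile ylide to an oxazole.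

How high is the saddle point on the way to that ring? Does its height change with the kind of energy, and from which point does the count begin? For the numbers of this paragraph, here the level is ωB97M-V/def2-TZVP//B3LYP-D3(BJ)/def2-SVP in the gas phase, energies are told in electronic energy and a barrier is measured from the reactant at its lowest located minimum, save where something else is named.

The bare electronic energy puts the saddle point at a barrier of 1.0 kcal/mol in electronic energy above the reactant at its lowest located minimum at ωB97M-V/def2-TZVP//B3LYP-D3(BJ)/def2-SVP in the gas phase. With zero-point energy the figure is a barrier of 1.0 kcal/mol in electronic energy with zero-point energy above the reactant at its lowest located minimum at ωB97M-V/def2-TZVP//B3LYP-D3(BJ)/def2-SVP in the gas phase. At B3LYP-D3(BJ)/def2-SVP in the gas phase, electronic energy with zero-point energy in place of electronic energy moves the barrier, counted from the reactant at its lowest located minimum, by 0.0 kcal/mol: the two values count as about the same. The enthalpy of activation is the enthalpy of the saddle point minus the enthalpy of the structure from which the count starts. For this kind of energy the calculation has a barrier of 0.3 kcal/mol in enthalpy above the reactant at its lowest located minimum at ωB97M-V/def2-TZVP//B3LYP-D3(BJ)/def2-SVP in the gas phase. At B3LYP-D3(BJ)/def2-SVP in the gas phase, enthalpy in place of electronic energy moves the barrier, counted from the reactant at its lowest located minimum, by 0.7 kcal/mol: the two values count as about the same. Free energy is the next kind, and the saddle point stands at a barrier of 2.5 kcal/mol in free energy (harmonic, 1 atm) above the reactant at its lowest located minimum at ωB97M-V/def2-TZVP//B3LYP-D3(BJ)/def2-SVP in the gas phase. At B3LYP-D3(BJ)/def2-SVP in the gas phase, free energy (harmonic, 1 atm) in place of electronic energy raises the barrier, counted from the reactant at its lowest located minimum, by 1.5 kcal/mol. The treatment of low modes comes next, with a barrier of 1.8 kcal/mol in free energy (low modes after Grimme, 1 atm) above the reactant at its lowest located minimum at ωB97M-V/def2-TZVP//B3LYP-D3(BJ)/def2-SVP in the gas phase. At B3LYP-D3(BJ)/def2-SVP in the gas phase, free energy (low modes after Grimme, 1 atm) in place of electronic energy moves the barrier, counted from the reactant at its lowest located minimum, by 0.8 kcal/mol: the two values count as about the same. The last choice is the standard state. With harmonic modes the computed figure is a barrier of 2.5 kcal/mol in free energy (harmonic, 1 M) above the reactant at its lowest located minimum at ωB97M-V/def2-TZVP//B3LYP-D3(BJ)/def2-SVP in the gas phase. At B3LYP-D3(BJ)/def2-SVP in the gas phase, free energy (harmonic, 1 M) in place of electronic energy raises the barrier, counted from the reactant at its lowest located minimum, by 1.5 kcal/mol. With low modes after Grimme it is a barrier of 1.8 kcal/mol in free energy (low modes after Grimme, 1 M) above the reactant at its lowest located minimum at ωB97M-V/def2-TZVP//B3LYP-D3(BJ)/def2-SVP in the gas phase. At B3LYP-D3(BJ)/def2-SVP in the gas phase, free energy (low modes after Grimme, 1 M) in place of electronic energy moves the barrier, counted from the reactant at its lowest located minimum, by 0.8 kcal/mol: the two values count as about the same.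

Where else can the count begin? The minimum at the reactant end of the path is a starting point of its own, and from there the calculation has a barrier of 1.0 kcal/mol in electronic energy above the minimum at the reactant end of the path at ωB97M-V/def2-TZVP//B3LYP-D3(BJ)/def2-SVP in the gas phase.

Where does the step lead? The path ends with a reaction energy of -42.2 kcal/mol in electronic energy between the minima at the two ends of the path at ωB97M-V/def2-TZVP//B3LYP-D3(BJ)/def2-SVP in the gas phase. The calculation also has a reaction energy of -34.0 kcal/mol in electronic energy between the minima at the two ends of the path at B3LYP-D3(BJ)/def2-SVP in the gas phase.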